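Which bonds have to be made and broken in `CO/[CH:3]=[CH:7]\C.C[C:6](=[O:5])[O:10][OH:2]>>CO[C@@H:3]1[C@H:7](C)[O:2]1.C[C:6]([OH:5])=[O:10]`, and what barrier does this step carry? The step drawn here, read from left to right, is an epoxidation of an alkene by a peracid (the Prilezhaev reaction).

The bonds to be made are C7-O2, C3-O2 and H2-O5; the bonds to be broken are O2-H2 and O2-O10. The alkene is `CO/[CH:3]=[CH:7]\C`, an enol ether whose double bond joins C3 and C7. C3 carries a methoxy group and one hydrogen, C7 a methyl group and one hydrogen, and the double bond is drawn with the methoxy and methyl groups on the same side. The peracid is `C[C:6](=[O:5])[O:10][OH:2]`, peracetic acid. Its C6 carries a methyl group, a double bond to O5 and a single bond to O10; O10 is joined to O2 in the peroxide link, and O2 bears H2.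

O2 is the atom handed over to the alkene: O2-O10 breaks, while C7-O2 and C3-O2 form and C7-C3 drops to a single bond. H2 passes from one oxygen to another: O2-H2 breaks and H2-O5 forms. In the acid part, C6-O5 drops to a single bond and O10-C6 rises to a double bond.

New in `CO[C@@H:3]1[C@H:7](C)[O:2]1` is a three-membered ring of C3, C7 and O2, an epoxide in which C3 bears the methoxy group and C7 the methyl group. The second product, `C[C:6]([OH:5])=[O:10]`, is acetic acid, with O5 now the hydroxyl oxygen and O10 the carbonyl oxygen.

Gas phase, electronic energies, barriers from the separated molecules; the geometries come from B3LYP-D3(BJ)/def2-SVP.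

The barrier of this step: 5.7 kcal/mol at B3LYP-D3(BJ)/def2-SVP; 7.8 kcal/mol at B3LYP-D3(BJ)/def2-TZVP; the move, +2.1 kcal/mol.

That move has a median of +1.9 kcal/mol in its class (149 steps computed alike) and runs from +0.8 kcal/mol to +3.1 kcal/mol in eight of ten: this step lies inside that span.

What to allow for on a next step of this class computed alike: 1.2 kcal/mol around the barrier at B3LYP-D3(BJ)/def2-SVP with the class's median added, as in eight of ten or more of these steps.

For this step too the sum came within the allowance: 7.6 kcal/mol, 0.2 kcal/mol from its barrier at B3LYP-D3(BJ)/def2-TZVP.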